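`c1cc(C2CC2)c[n:8]c1.C[C:7](=[O:2])[O:3][OH:6]`

N8 of `c1cncc(C2CC2)c1` stands in a six-membered ring between two carbons that each carry one hydrogen, and a cyclopropyl group sits on the ring carbon one atom beyond one of these two. In `C[C:7](=[O:2])[O:3][OH:6]`, C7 bears a methyl group, is double-bonded to O2 and single-bonded to O3; O3 is joined to O6, and O6 carries H6. The reaction as drawn is `c1cc(C2CC2)c[n:8]c1.C[C:7](=[O:2])[O:3][OH:6]>>c1cc(C2CC2)c[n+:8]([O-:6])c1.C[C:7]([OH:2])=[O:3]`.

The step drawn here, read from left to right, is an oxidation of a pyridine at nitrogen to its N-oxide by a peracid.

Which bonds change at the nitrogen? O6 passes from O3 to N8: N8-O6 forms and O6-O3 breaks. In `[O-:6][n+:8]1cccc(C2CC2)c1`, N8 bears a formal positive charge and O6 a formal negative charge.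

Where does the hydrogen end up? H6 passes from O6 to O2: O6-H6 breaks and H6-O2 forms.

What happens around C7? C7-O2 drops to a single bond and O3-C7 rises to a double bond. The second product, `C[C:7](=[O:3])[OH:2]`, has O3 as its carbonyl oxygen and O2 as its hydroxyl oxygen.

Nothing was optimised in a solvent model: the gas-phase geometries are kept, and the energy in such a model is computed on them as they are; a barrier is counted from the separated molecules; the barriers told here are electronic energies, all at B3LYP-D3(BJ)/def2-SVP.

This step's barrier stands at 7.7 kcal/mol in a conductor-like polarizable continuum model of acetonitrile and at 9.1 kcal/mol in the SMD (solvation model based on density) continuum model of acetonitrile: a change of +1.4 kcal/mol.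

Looking at all 55 counted steps of this class, a median shift of +1.4 kcal/mol is found, and a span of +0.9 kcal/mol to +1.7 kcal/mol for eight of ten; this step, itself counted, lies within that span.

If a further step of this class is in question, to get the barrier in the SMD model of acetonitrile, add 1.4 kcal/mol to the one in the conductor-like model of acetonitrile; the margin that goes with the estimate is 0.5 kcal/mol, the farthest that the span runs from its median; the margin is as wide as the shift scatters in the class and says nothing of a model's accuracy.

For the step at hand, 7.7 kcal/mol plus 1.4 kcal/mol gives 9.1 kcal/mol, the very value computed in the SMD model of acetonitrile, to the tenth; had nothing been added, 1.4 kcal/mol would lie between the two.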